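`Fc1ccccc1[C:3]#[N+:4][S-:9].C[C:6]#[C:7]C=O`

The bonds to look for are C3-C6 and S9-C7, and the labels on this reaction place them: `Fc1ccccc1[C:3]#[N+:4][S-:9].C[C:6]#[C:7]C=O>>C[c:6]1[c:3](-c2ccccc2F)[n:4][s:9][c:7]1C=O`. The step drawn here, read from left to right, is a 1,3-dipolar cycloaddition of a nitrile sulfide to an alkyne.

The molecule on the left, `Fc1ccccc1[C:3]#[N+:4][S-:9]`, is a short linear-drawn chain of three reacting atoms, C3, N4 and S9. C3 is drawn with a triple bond to N4, and N4 with a single bond to S9. N4 carries the formal positive charge and S9, at the open end of the chain, carries the formal negative charge. At the other end, C3 bears a benzene ring, and a fluorine atom stands on the ring carbon next to the one joined to C3.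

The partner, `C[C:6]#[C:7]C=O`, has four carbons in a row. Its triple bond lies between C6 and C7, with a methyl group on C6 and an aldehyde group on C7. None of the reacting atoms in either molecule carries a hydrogen.

The two ends of the chain, C3 and S9, meet the two alkyne carbons. The pairing as drawn puts the methyl-bearing C6 on C3 and the aldehyde-bearing C7 on S9: C3-C6 forms, and S9-C7 forms. No bond breaks in this step, and every atom of both molecules ends up in the product. C3-N4 and C6-C7 are each drawn triple on the left and as bonds of a ring on the right. The fluorinated ring, the methyl group and the aldehyde group are carried through as they stand.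

The product, `C[c:6]1[c:3](-c2ccccc2F)[n:4][s:9][c:7]1C=O`, is an uncharged isothiazole: a five-membered ring of C3, N4, S9, C7 and C6, in which C3 bears the fluorinated benzene ring, C6 the methyl group and C7 the aldehyde group.

In this class two molecules meet at the saddle point; level, geometries and harmonic frequencies: B3LYP-D3(BJ)/def2-SVP; ideal gases, 298.15 K, 1 atm each; barriers count from the separated molecules. A Gibbs free energy of activation adds to the electronic barrier the changes in zero-point energy, thermal enthalpy and, times minus the temperature, entropy. In electronic energy 5.9 kcal/mol, in free energy 20.3 kcal/mol: this reaction's correction comes to +14.4 kcal/mol. By itself the entropy term is +13.9 kcal/mol: two molecules that moved freely are one unit at the saddle point, and that motion is now vibration. In the 337 reactions counted for this class the median correction is +12.0 kcal/mol, four in five from +10.6 kcal/mol to +13.8 kcal/mol; here it lies over that range. Among these reactions a correction of +12.0 kcal/mol brought the electronic barrier to the one in free energy, within a margin of 1.8 kcal/mol, in at least four cases in five. Here: 17.9 kcal/mol by the sum, 20.3 kcal/mol by the calculation: 2.4 kcal/mol apart, outside the margin.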